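The bonds to be made and broken are read from the step as drawn: `Cl[C:3]#[N+:2][O-:7].CO[C@H](C)[CH:4]=[O:1]>>CO[C@H](C)[C@H:4]1[O:7][N:2]=[C:3](Cl)[O:1]1`. The step drawn here, read from left to right, is a 1,3-dipolar cycloaddition of a nitrile oxide to a carbonyl group. Two bonds have to be made, C3-O1 and O7-C4; what has to be broken is one bond of each of two multiple bonds, C3-N2 and O1-C4, and each of these two pairs of atoms stays bonded. The left side holds two molecules. One is the nitrile oxide `[O-:7][N+:2]#[C:3]Cl`, an unbranched chain of chlorine, C3, N2 and O7, with C3-N2 drawn as a triple bond, a formal positive charge on N2 and a formal negative charge on O7. The other is the aldehyde `CO[C@H](C)[CH:4]=[O:1]`, whose carbonyl group is the double bond O1-C4. C4 carries a hydrogen and a stereocentre that bears a methoxy group and a methyl group. The right side holds one molecule, `CO[C@H](C)[C@H:4]1[O:7][N:2]=[C:3](Cl)[O:1]1`, with a ring of five atoms. The new bond C3-O1 joins the chlorine-bearing carbon of the nitrile oxide to the carbonyl oxygen, and the new bond O7-C4 joins the oxygen of the nitrile oxide to the carbonyl carbon. O1-C4 drops to a single bond. C3-N2 stands as a double bond in the ring, and the product carries formal charges on none of its atoms. C4 becomes a stereocentre, drawn with a defined configuration in the product. Both reaction energies are differences between the separate, relaxed molecules of the two sides, product side less reactant side; in this class two molecules become one; the level is B3LYP-D3(BJ)/def2-SVP in the gas phase, for geometries and harmonic frequencies too; free energies are for ideal gases at 298.15 K, each species at 1 atm; the entropy term of a correction is minus that temperature times the change of entropy, so a loss of entropy gives it a plus sign. This step's reaction energy is -42.5 kcal/mol in electronic energy and -23.4 kcal/mol in free energy: a correction of +19.1 kcal/mol. By itself the entropy term is +16.6 kcal/mol: of two molecules' translation and rotation only one molecule's is left in the product; the rest of the correction, +2.5 kcal/mol, is zero-point energy and thermal enthalpy. Leaving the class aside and counting all 30,148 computed steps in which two molecules become one, none larger than 28 non-hydrogen atoms, the corrections have their median at +18.1 kcal/mol; +16.0 kcal/mol to +19.8 kcal/mol holds four in five; where no class is known, the rule by the count of molecules serves: add 18.1 kcal/mol to the electronic reaction energy and keep a margin of 2.1 kcal/mol. The margin is too narrow for some kinds of joining, though, whose correction is only about 15 kcal/mol. In this class by itself 75 steps are counted: a median correction of +17.4 kcal/mol, with four in five from +16.2 kcal/mol to +18.4 kcal/mol; the step told here stands over that range. The class's rule gives a further step's reaction energy in free energy as its electronic reaction energy plus 17.4 kcal/mol, and its margin is 1.2 kcal/mol, that range's farthest reach from its median, which covers at least four in five of the counted steps; neither margin says how accurate a reaction energy is at this level: each measures the spread of the correction. The rule by the count of molecules, worked on this step, gives -24.4 kcal/mol where the calculation has -23.4 kcal/mol: 1.0 kcal/mol apart, inside that rule's margin of 2.1 kcal/mol. By the class's rule the estimate is -42.5 kcal/mol plus 17.4 kcal/mol, or -25.1 kcal/mol: a gap of 1.7 kcal/mol to the computed -23.4 kcal/mol, outside that rule's margin of 1.2 kcal/mol; the nearer estimate is the one by the count of molecules. For steps much like this one the more reliable ωB97M-V/def2-TZVP puts the electronic reaction energy about 7 kcal/mol lower than B3LYP-D3(BJ)/def2-SVP does, which would make it about -50 kcal/mol for this step.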